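`C[C:4](C)=[N:7][N:3](C)[CH:6]=O`

A: C4 carries two methyl groups and is double-bonded to N7. N7 is single-bonded to N3, and N3 carries a methyl group and a formyl group, whose carbon is C6.

B: How is the step drawn?

A: The step is `C[C:4](C)=[N:7][N:3](C)[CH:6]=O>>C[C:4](C)(/[N:7]=[N:3]/C)[CH:6]=O`.

B: So the formyl group moves from N3 to C4?

A: Yes. C4-C6 forms and N3-C6 breaks, while N3-N7 rises to a double bond and C4-N7 drops to a single bond. At the transition state the reacting atoms C4, N7, N3 and C6 form a ring of four atoms.

B: What would one expect from the structures alone?

A: The forecaster reasoned that a shift through a ring of four atoms would be awkward and costly. It expected the lone pair on N3 to be shared with the formyl group, and it argued that stretching N3-C6 would give up that sharing. The forecaster thought the two methyl groups on C4 would make the new bond there expensive. It reasoned that the path should first stretch N3-C6 and only then let C4-C6 close. The forecaster concluded that N3-C6 should change before C4-C6. It pictured a central transition state and a path that would run in two stages.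

B: Then to the calculation. On what terms do its numbers stand?

A: What follows is electronic energy at B3LYP-D3(BJ)/def2-SVP in the gas phase wherever nothing else is named, with each barrier counted from the minimum at the reactant end of the path. Bond orders are Wiberg bond orders in the IAO basis. The bonds to watch are C4-C6 and N3-C6.

B: Where do they stand on the climb?

A: At 25% of the stretch of the path in which the bonds change the electronic energy at B3LYP-D3(BJ)/def2-SVP in the gas phase is 48.7 kcal/mol above the minimum at the reactant end of the path, with C4-C6 at 2.44 Å (bond order 0.06), N3-C6 at 1.45 Å (0.98).

B: Where does the transition state lie?

A: The transition state lies at 48% of the stretch of the path in which the bonds change. The blind forecast that the transition state would be central holds: judged by how far the bond changes have come at the transition state, 41% on average (under 40% early, over 60% late), the transition state is central; the per cent of the stretch says where it lies on the way, which is another measure.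

B: How high is it?

A: The calculation gives a barrier in electronic energy above the minimum at the reactant end of the path at ωB97M-V/def2-TZVP//B3LYP-D3(BJ)/def2-SVP in the gas phase that comes to 73.5 kcal/mol. Beside it stands a barrier in electronic energy above the minimum at the reactant end of the path at B3LYP-D3(BJ)/def2-SVP in the gas phase that comes to 71.7 kcal/mol. The blind forecast of 40.0 kcal/mol for the barrier in electronic energy above the minimum at the reactant end of the path at B3LYP-D3(BJ)/def2-SVP in the gas phase was 31.7 kcal/mol too low.

B: Do C4-C6 and N3-C6 change together or one after the other?

A: C4-C6 is half changed at 49% of the stretch of the path in which the bonds change, and N3-C6 is half changed at 55% of that stretch. The blind forecast that N3-C6 would change before C4-C6 along the path has the numbers leaning against it: they put C4-C6 ahead, though not by enough on every measure for a firm call.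

B: What shape does the path have?

A: The forecast that the path would run in two stages does not hold: the path runs in one stage.

B: And at the close of the stretch, where do C4-C6 and N3-C6 stand?

A: At 100% of the stretch of the path in which the bonds change the electronic energy at B3LYP-D3(BJ)/def2-SVP in the gas phase is 33.0 kcal/mol above the minimum at the reactant end of the path, with C4-C6 at 1.58 Å (bond order 0.90), N3-C6 at 2.22 Å (0.10). At 100% of that stretch the path is not yet at its end: the energy there lies 12.1 kcal/mol above the minimum at the product end of the path. The step comes with a reaction energy of 20.9 kcal/mol in electronic energy between the minima at the two ends of the path at B3LYP-D3(BJ)/def2-SVP in the gas phase.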